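Start with the bonds in `O=[c:5]1[o:6][n:9][c:4](-[c:7]2ccc(C3CC3)o2)[o:8]1>>O=[C:5]=[O:6].c1c[c:7]([N:9]=[C:4]=[O:8])oc1C1CC1`: you have to make C7-N9, and you have to break C7-C4, N9-O6 and C5-O8. What do the structures tell you? The reactant carries a five-membered ring of C5, O6, N9, C4 and O8, and C4 is bonded to C7 of a furan ring that bears a cyclopropyl group. On the right, C5 and O6 have left as carbon dioxide, and C7 now sits on N9. C4-O8 rises to a double bond, and O6-C5 rises to a double bond. The step drawn here, read from left to right, is a loss of carbon dioxide from a dioxazolone to an isocyanate (the Lossen type).

The saddle point and the minima on both sides were optimised at B3LYP-D3(BJ)/def2-SVP in the gas phase, and every other level here is a single point on those geometries. So what happens to the barrier when you leave the geometry's own level? And how high does the barrier stand at each level? You need a setting for the numbers. The setting, unless another is named: electronic energy, B3LYP-D3(BJ)/def2-SVP, the gas phase, with a barrier measured from the reactant at its lowest located minimum.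

Where do you begin? Begin with the level whose name stands nearest the geometry's own. Set against B3LYP-D3(BJ)/def2-SVP, B3LYP/6-31G(d)//B3LYP-D3(BJ)/def2-SVP lowers the barrier, counted from the reactant at its lowest located minimum, by 1.4 kcal/mol; both barriers are in electronic energy in the gas phase. Now go to the next name. Set against B3LYP-D3(BJ)/def2-SVP, M06-2X/6-311+G(d,p)//B3LYP-D3(BJ)/def2-SVP raises the barrier, counted from the reactant at its lowest located minimum, by 5.7 kcal/mol; both barriers are in electronic energy in the gas phase. And the one after it? Set against B3LYP-D3(BJ)/def2-SVP, PBE0-D3(BJ)/def2-TZVP//B3LYP-D3(BJ)/def2-SVP raises the barrier, counted from the reactant at its lowest located minimum, by 4.1 kcal/mol; both barriers are in electronic energy in the gas phase. One name remains, and it comes with two basis sets. Set against B3LYP-D3(BJ)/def2-SVP, ωB97X-D/def2-SVP//B3LYP-D3(BJ)/def2-SVP raises the barrier, counted from the reactant at its lowest located minimum, by 7.7 kcal/mol; both barriers are in electronic energy in the gas phase. Now keep the name and change the basis set. Set against B3LYP-D3(BJ)/def2-SVP, ωB97X-D/def2-TZVP//B3LYP-D3(BJ)/def2-SVP raises the barrier, counted from the reactant at its lowest located minimum, by 4.7 kcal/mol; both barriers are in electronic energy in the gas phase.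

Now for the barriers themselves, in the same order of levels, with the geometry's own level in front. How high do they stand? With the saddle point and the minima on both sides kept as optimised at B3LYP-D3(BJ)/def2-SVP, the barrier in electronic energy above the reactant at its lowest located minimum in the gas phase comes to 39.2 kcal/mol at B3LYP-D3(BJ)/def2-SVP, 37.8 kcal/mol at B3LYP/6-31G(d), 44.9 kcal/mol at M06-2X/6-311+G(d,p), 43.3 kcal/mol at PBE0-D3(BJ)/def2-TZVP, 46.9 kcal/mol at ωB97X-D/def2-SVP and 43.9 kcal/mol at ωB97X-D/def2-TZVP.

What about the two sides of the step, carbon dioxide and the isocyanate against the reactant? Take the levels in the same order once more. The calculation has a -41.5 kcal/mol reaction energy at B3LYP-D3(BJ)/def2-SVP in the gas phase, in electronic energy, between the separate, relaxed molecules of the two sides. Next stands a -39.2 kcal/mol reaction energy at B3LYP/6-31G(d)//B3LYP-D3(BJ)/def2-SVP in the gas phase, in electronic energy, between the separate, relaxed molecules of the two sides. Then you read a -42.3 kcal/mol reaction energy at M06-2X/6-311+G(d,p)//B3LYP-D3(BJ)/def2-SVP in the gas phase, in electronic energy, between the separate, relaxed molecules of the two sides. After that comes a -36.7 kcal/mol reaction energy at PBE0-D3(BJ)/def2-TZVP//B3LYP-D3(BJ)/def2-SVP in the gas phase, in electronic energy, between the separate, relaxed molecules of the two sides. The remaining name brings a -40.9 kcal/mol reaction energy at ωB97X-D/def2-SVP//B3LYP-D3(BJ)/def2-SVP in the gas phase, in electronic energy, between the separate, relaxed molecules of the two sides. With the other basis set you have a -42.6 kcal/mol reaction energy at ωB97X-D/def2-TZVP//B3LYP-D3(BJ)/def2-SVP in the gas phase, in electronic energy, between the separate, relaxed molecules of the two sides.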